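`C[N:3]([C:2](c1cccnc1)=[O:9])[Si:5](C)(C)C>>C/[N:3]=[C:2](\c1cccnc1)[O:9][Si:5](C)(C)C`

`CCC[C:2](=[O:9])[N:3](C)[Si:5](C)(C)C>>CCC/[C:2]([O:9][Si:5](C)(C)C)=[N:3]\C`

Each of the two reactions drawn here, read from left to right, is a 1,3-shift of a silyl group from nitrogen to oxygen.

The single change between the two structures is the group on C2. The 3-pyridyl member carries there a six-membered ring with one nitrogen atom, joined to C2 through a ring carbon that is separated from that nitrogen by one ring carbon; the propyl member carries an unbranched chain of three carbon atoms, joined through its terminal carbon. Each reactant is an amide: C2 is a carbonyl carbon, doubly bonded to O9 and singly bonded to N3, and N3 bears a methyl group and a trimethylsilyl group, attached through Si5. In both reactions the Si5-O9 bond forms and the Si5-N3 bond breaks. The N3-C2 bond rises to a double bond, and the C2-O9 bond drops to a single bond. C2 neither gains nor loses a neighbouring atom, and it stands between N3 and O9, the two atoms that exchange Si5; the changed group therefore sits next to both of these reacting atoms. Each product is a silyl imidate, in which O9 bears the trimethylsilyl group and N3 retains its methyl group.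

No lower barrier is named where the two lie within 1.0 kcal/mol; every barrier below is an electronic energy in the gas phase; no structure is optimised anew for either level: the geometries are those of B3LYP-D3(BJ)/def2-SVP; for either member a barrier is the height above the reactant at its lowest located minimum. The barriers at B3LYP/def2-SVP are 15.7 kcal/mol for the 3-pyridyl member and 17.2 kcal/mol for the propyl member: the 3-pyridyl member has the lower barrier, by 1.5 kcal/mol. At B3LYP-D3(BJ)/def2-SVP the calculation gives 16.8 kcal/mol for the 3-pyridyl member and 17.8 kcal/mol for the propyl member, a gap of 1.0 kcal/mol: too close to call. From B3LYP/def2-SVP to B3LYP-D3(BJ)/def2-SVP the 3-pyridyl member's barrier moves by +1.1 kcal/mol and the propyl member's by +0.6 kcal/mol: the gap (the propyl member's barrier less the 3-pyridyl member's) goes from +1.5 kcal/mol to +1.0 kcal/mol and so moves by 0.5 kcal/mol. Among 244 counted pairs that 171 reactions of the class form, by size, the median move is 1.0 kcal/mol for a barrier and 0.2 kcal/mol for a gap, and eight gaps of ten move by 0.5 kcal/mol or less; the order that is called at B3LYP/def2-SVP, in 166 pairs, stands at B3LYP-D3(BJ)/def2-SVP in 157, is turned round in none and is too close to call in 9; this pair is among those counted. For a further pair of this class, the estimate of the gap at B3LYP-D3(BJ)/def2-SVP is the gap at B3LYP/def2-SVP, to within 0.5 kcal/mol in eight cases of ten; a barrier by itself moves by 1.0 kcal/mol in the median, at least twice as far as a gap (0.2 kcal/mol); how true either level is lies outside these numbers. The gap of this pair moves by 0.5 kcal/mol, which lies within the 0.5 kcal/mol that covers eight cases of ten; and the order that is called at B3LYP/def2-SVP cannot be called at B3LYP-D3(BJ)/def2-SVP.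

How often such an estimate holds was counted on some computed cases of the class; for further cases it may hold less often.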